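In `C[C:1](=[O:5])[CH:7]=[C:4]=[O:8].c1csc([C:6]#[CH:9])c1>>C[c:1]1[o:5][c:6](-c2cccs2)[cH:9][c:4](=[O:8])[cH:7]1` the forecaster judged that the central ketene carbon C4 would be the electrophilic site. The step drawn here, read from left to right, is a [4+2] cycloaddition of an alpha-oxoketene with an alkyne to a 4H-pyran-4-one. Partner A is `C[C:1](=[O:5])[CH:7]=[C:4]=[O:8]`, which bears C1, C4, O5, C7 and O8, and partner B is `[CH:9]#[C:6]c1cccs1`, which bears C6 and C9.

In partner A, C4 is bonded to C7 and doubly to O8, and C7 is bonded to C1, which bears the methyl group and the carbonyl oxygen O5. In partner B the thiophene ring stands on C6, and C9 is the terminal carbon of the alkyne. The product holds a six-membered ring. The drawing forms two bonds, O5-C6 and C4-C9. As drawn, O5-C1 drops to a single bond, C1-C7 rises to a double bond and C7-C4 drops to a single bond. The triple bond C6-C9 ends as a double bond in the ring. The methyl group on C1 and the thiophene ring on C6 stay in place as substituents.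

The forecaster reasoned that the thiophene ring would push density through the triple bond. That push should make C9 the nucleophilic end, and a cation-like charge building at C6 would be supported by the ring. The forecaster concluded that C9 should bond to C4 well ahead of O5 bonding to C6. It expected C4-C9 to be close at the transition state and O5-C6 to be still wide, with the oxygen only beginning to swing in. The forecaster pictured that transition state as early, with much of the ring closure still to come. The forecaster thought the high energy of the ketene should hold the barrier down. An alkyne was thought to be a stiffer and less polarizable partner, and that should keep the barrier from vanishing. The thienyl group should lower it relative to a plain alkyne.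

Geometry is the first question: how close do the reacting atoms stand? The optimised saddle point has a C4-C9 distance of 1.95 Å at the transition state; the forecast of 2.05 Å for C4-C9 was 0.10 Å too long, which counts as a hit. At the oxygen end of the new ring the same structure has an O5-C6 distance of 2.74 Å; the forecast of 2.80 Å for O5-C6 was 0.06 Å too long, which counts as a hit. For scale, the same two bonds come to a C4-C9 distance of 1.47 Å at the product end of the path and an O5-C6 distance of 1.36 Å.

How far has the bonding itself travelled at that point? By bond order is meant the Wiberg bond order in the IAO basis, by charge the IAO charge, at B3LYP-D3(BJ)/def2-SVP. The two new bonds appear as C4-C9 with a bond order of 0.40 at the transition state and O5-C6 with a bond order of 0.01. Within the chain of partner A the calculation has C1-C7 with a bond order of 1.16, O5-C1 with a bond order of 1.70 and C7-C4 with a bond order of 1.46. The ketene's terminal bond and the alkyne bond appear as C4-O8 with a bond order of 1.86 and C6-C9 with a bond order of 2.39. Set against the ends of the path, C4-C9 has covered 37% of the way to its product bond order, whereas O5-C6 has covered 1% of the way to its product bond order. On average the two forming bonds stand at 19% of their change in bond order. The blind forecast that the transition state would be early holds: the saddle point is early.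

What passes between the two molecules? Among the frontier orbitals the calculation places the HOMO of partner B at -6.3 eV at B3LYP-D3(BJ)/def2-SVP and the LUMO of partner A at -1.7 eV at B3LYP-D3(BJ)/def2-SVP. The gap from the HOMO of partner A to the LUMO of partner B at B3LYP-D3(BJ)/def2-SVP, 5.8 eV, is larger than the gap from the HOMO of partner B to the LUMO of partner A at B3LYP-D3(BJ)/def2-SVP, 4.6 eV. On the charges of the two molecules, partner A has taken up 0.30 e of charge at the transition state, and partner B has given up 0.30 e of charge at the transition state.

Energy is the remaining question. Here energies are given in electronic energy at ωB97M-V/def2-TZVP//B3LYP-D3(BJ)/def2-SVP in the gas phase, unless something else is named, and a barrier is counted from the separated molecules. Between the two ends of the step lies a reaction energy of -57.9 kcal/mol in electronic energy between the separate, relaxed molecules of the two sides at ωB97M-V/def2-TZVP//B3LYP-D3(BJ)/def2-SVP in the gas phase.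

What does it cost to bring the two molecules into the shape of the saddle point, and what do they return to each other once there? The 21.0 kcal/mol of electronic energy to distort partner A, the 5.0 kcal/mol of electronic energy to distort partner B and the electronic interaction energy of -17.7 kcal/mol between them add up to the barrier of 8.3 kcal/mol in electronic energy above the separated molecules at B3LYP-D3(BJ)/def2-SVP in the gas phase.

For the height of the saddle point itself, the calculation arrives at a 16.7 kcal/mol barrier in electronic energy above the separated molecules at ωB97M-V/def2-TZVP//B3LYP-D3(BJ)/def2-SVP in the gas phase; the blind forecast of 19.0 kcal/mol for the barrier in electronic energy above the separated molecules at ωB97M-V/def2-TZVP//B3LYP-D3(BJ)/def2-SVP in the gas phase was 2.3 kcal/mol too high.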